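Which groups sit on or next to the reacting atoms of `FC(F)(F)c1cccc(/[CH:8]=[CH:1]/[CH2:3][N:7]=[N+:5]=[N-:6])c1>>FC(F)(F)c1cccc([C@@H:8]([N:6]=[N+:5]=[N-:7])[CH:1]=[CH2:3])c1`? The step drawn here, read from left to right, is a [3,3]-sigmatropic shift of an allylic azide (Winstein rearrangement).

The reactant is an allylic azide whose three-carbon chain has a different group at each end. C8 bears one hydrogen and a benzene ring, and that ring carries a trifluoromethyl group meta to C8. C1 bears one hydrogen and stands between C8 and C3. C3 is a methylene carbon bonded to N7. The double bond lies between C8 and C1 and is drawn trans, with the ring and C3 on opposite sides. The reactant has no stereocentre.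

How is the azide drawn? Its three nitrogens stand in a row: N7, N5, N6. N7 is bonded to C3, N5 in the middle bears a formal positive charge, and N6 at the free end bears a formal negative charge.

Which bonds change? N6-C8 forms, joining the free end of the azide to the carbon that bears the ring. N7-C3 breaks. C3-C1 rises to a double bond, and C1-C8 drops to a single bond. The benzene ring and its trifluoromethyl group stand outside these changes.

What is new in `[CH2:3]=[CH:1][C@H:8]([N:6]=[N+:5]=[N-:7])c1cccc(C(F)(F)F)c1`? The azide is attached to C8 through N6, and N7 is its free end, with the formal negative charge. C8 bears hydrogen, the ring, the azide and a vinyl group ending in C3, so it is a stereocentre, drawn as one configuration.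

Gas phase, electronic energies, barriers from the reactant at its lowest located minimum; the geometries come from B3LYP-D3(BJ)/def2-SVP. This step's barrier reads 25.6 kcal/mol at B3LYP-D3(BJ)/def2-SVP and 23.2 kcal/mol at B3LYP-D3(BJ)/def2-TZVP, a move by -2.4 kcal/mol. The class's own record, 46 steps computed alike: a median move of -2.2 kcal/mol, eight of ten from -2.6 kcal/mol to -1.6 kcal/mol: this step lies inside that span. Add the class's median to a barrier at B3LYP-D3(BJ)/def2-SVP: in eight of ten or more of these steps the sum lay within 0.6 kcal/mol of the barrier at B3LYP-D3(BJ)/def2-TZVP; on a next step of the class allow for as much. This step's own sum, 23.4 kcal/mol, misses its barrier at B3LYP-D3(BJ)/def2-TZVP by 0.2 kcal/mol: within the allowance; without the median added the miss is 2.4 kcal/mol; this step is itself among the 46 steps counted.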